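The forecaster could see the drawn structures, the list of bonds that change, and what was asked; no length, bond order, charge or energy of the calculation lay before it. The reactant `C1[O:6][CH2:5][O:9][CH2:7][CH2:4]1` is a saturated ring of six atoms with two ring oxygens, O6 and O9, both bonded to the methylene carbon C5. C4 carries H4 and is bonded to C7, which in turn is bonded to O9. On the product side stand `C1[O:6][C@H:4]1[CH3:7]` and `[O:9]=[CH2:5]`. Setting the drawings side by side gives the changes. C4-H4 breaks and C7-H4 forms, so C7 is a methyl carbon in the product. C5-O6 breaks and C7-O9 breaks, so C5 and O9 belong to the carbonyl product. C4-O6 forms, and with it a ring of three atoms closes in the product.

The forecaster reasoned that so many bonds changing at once would leave no new bond made to the full while the old ones give way. It expected the developing charges at C4 and C7 to find only weak relief from the neighbouring oxygens. The barrier should therefore be very large for a neutral ether with no activating group, and the forecaster judged that it would stand above what simple pericyclic steps ask. On the balance of the two sides the forecaster argued that a comfortable six-membered ring would be traded for a small ring and a small carbonyl compound. It thought that two ordinary carbon-oxygen single bonds would be repaid only by one weaker single bond and one double bond, so that the reaction should cost energy. From that cost the forecaster inferred that the transition state would lie on the product side and would be late. The forecaster pictured the migrating hydrogen well removed from C4, with C4-H4 expected to be clearly stretched. The new C4-O6 contact was expected to remain long, since in the forecaster's view O6 would have to swing over to C4 while C5-O6 gives way.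

The saddle point and the energies at B97-D3/def2-mSVP are those of the data set of Grambow, Pattanaik and Green: electronic energies in the gas phase, each side as the set optimised it, the molecules of a side together as one complex. The set checked that the motion of the imaginary mode fits the bonds that change and reports no path followed down from the saddle point. Bond orders (Wiberg, IAO basis) and IAO charges are ours, at B3LYP-D3(BJ)/def2-SVP on the set's geometries, as is any energy named at that level.

At the saddle point the reacting atoms form a ring of six atoms, and the mode that belongs to it has a single imaginary frequency of 1069i cm-1. The hydrogen comes up to begin with. In the optimised structures one finds a C4-H4 distance of 1.10 Å in the reactant. The saddle point shows a C4-H4 distance of 1.39 Å at the transition state, and the forecast of 1.40 Å for C4-H4 was 0.01 Å too long, which counts as a hit. On the receiving side the same structure has a C7-H4 distance of 1.33 Å, to be set beside a C7-H4 distance of 1.10 Å in the products' complex. The ring closure is the next question. The computed geometry has a C4-O6 distance of 2.13 Å at the transition state; the forecast of 1.95 Å for C4-O6 was 0.18 Å too short. For the finished bond the calculation finds a C4-O6 distance of 1.45 Å in the products' complex. The two breaking carbon-oxygen bonds can be set against each other: C7-O9 at the transition state, 2.25 Å, is longer than C5-O6, 1.92 Å. Their bond orders tell the same: the bond order of C5-O6 at the transition state, 0.41, is larger than that of C7-O9, 0.16.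

How far has each bond come at the saddle point? For the two bonds to hydrogen, C4-H4 stands at 59% of its change in bond order at the transition state, and C7-H4 stands at 50% of its change in bond order. Among the bonds to oxygen, C7-O9 stands at 84% of its change in bond order, C5-O6 stands at 61% of its change in bond order, and C4-O6 stands at 26% of its change in bond order. Over the whole set, the several forming and breaking bonds have made 56% of their change in bond order on average. On the position of the saddle point between the two sides, the blind forecast that the transition state would be late does not hold: the transition state is central.

The energies remain. The balance of the two sides is a reaction energy that comes to 28.4 kcal/mol. The way back has a 62.5 kcal/mol reverse barrier above the products' complex. In the forward direction the calculation gives a barrier of 90.8 kcal/mol above the reactant; the blind forecast of 82.0 kcal/mol for the barrier was 8.8 kcal/mol too low.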